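As drawn, a phenyl ring stands on the reacting carbon of the imine and a propyl chain on its nitrogen, while the alcohol carbon bears hydrogens alone: `[CH3:6][OH:7].CCC/[N:5]=[CH:2]/c1ccccc1>>[CH2:6]=[O:7].CCC[NH:5][CH2:2]c1ccccc1`. The step drawn here, read from left to right, is an uncatalysed transfer of two hydrogens from an alcohol to an imine. The alcohol is methanol, `[CH3:6][OH:7]`. Its carbon C6 carries three hydrogens, H6 among them, and is bonded to O7, which carries H7. The imine is `CCC/[N:5]=[CH:2]/c1ccccc1`, with a double bond between C2 and N5. C2 bears the phenyl ring and one hydrogen; N5 bears the propyl chain and no hydrogen. The phenyl ring has six carbons, none of them labelled, and no bond of the ring or of the propyl chain stands among those that change. No atom in either molecule carries a formal charge. Each molecule takes part through two adjacent atoms: C6 and O7 in methanol, C2 and N5 in the imine. Two bonds break, H6-C6 and O7-H7, and both hydrogens leave methanol. Two bonds form, H6-C2 and H7-N5: the hydrogen taken from carbon goes to carbon, and the hydrogen taken from oxygen goes to nitrogen. In the same step C6-O7 rises to a double bond and C2-N5 drops to a single bond. The products are formaldehyde, `[CH2:6]=[O:7]`, and the secondary amine `CCC[NH:5][CH2:2]c1ccccc1`, in which C2 now bears two hydrogens and the phenyl ring, and N5 bears the former H7, the propyl chain and C2. Electronic energies in the gas phase, barriers from the separated molecules; both levels on geometries from B3LYP-D3(BJ)/def2-SVP. From B3LYP-D3(BJ)/def2-SVP to ωB97M-V/def2-TZVP this step's barrier goes from 20.5 kcal/mol to 30.8 kcal/mol: by +10.3 kcal/mol. Among the 31 steps of its class computed alike the median move is +11.0 kcal/mol; between +10.3 kcal/mol and +12.4 kcal/mol lie eight of ten: this step lies at the lower edge of that span. A next step of this class computed alike: its barrier at B3LYP-D3(BJ)/def2-SVP plus the class's median, give or take 1.4 kcal/mol, is what to expect at ωB97M-V/def2-TZVP: it held in eight of ten or more of these steps. This step's own sum, 31.5 kcal/mol, misses its barrier at ωB97M-V/def2-TZVP by 0.7 kcal/mol: within the allowance.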